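Start with what you can read off the drawing, the groups on and next to the reacting atoms: `c1ccc([N+:9](=[CH2:4])[O-:7])cc1.NC(=O)[CH:2]=[CH2:6]>>NC(=O)[C@H:2]1[CH2:4][N:9](c2ccccc2)[O:7][CH2:6]1`. The step drawn here, read from left to right, is a 1,3-dipolar cycloaddition of a nitrone to an alkene.

Take the nitrone and look at its three reacting atoms. What sits on N9? A phenyl ring, and N9 carries the formal positive charge. Bonded to N9 are O7, with the formal negative charge, and C4, joined to N9 by a double bond. What does C4 bear? Two hydrogens and no other group, which makes it a methylene end.

Now the alkene. You see two carbons joined by a double bond, C2 and C6. Which one bears the substituent? C2 holds the amide group through its carbonyl carbon, and one hydrogen. C6 is a second methylene end, with two hydrogens. The amide nitrogen and the carbonyl oxygen sit on that carbonyl carbon and take no part in the bonds that change.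

Which bonds change, then? Two bonds form: C4-C2 joins the carbon of the nitrone to the substituted carbon of the alkene, and O7-C6 joins the oxygen of the nitrone to the methylene end of the alkene. C4-N9 drops to a single bond, and C2-C6 drops to a single bond.

What is new in the product? A five-membered ring of C2, C4, N9, O7 and C6, with no formal charges left on it. N9 still bears the phenyl ring, and C2, now a stereocentre drawn in one configuration, bears the amide group and its hydrogen. The transition state of this step is exo, with the amide carbonyl group s-trans to the C2-C6 double bond.

Both barriers are electronic energies in the gas phase, counted from the complex of the two partners, on geometries from B3LYP-D3(BJ)/def2-SVP. The two molecules first bind to a complex that lies 12.4 kcal/mol below them at B3LYP-D3(BJ)/def2-SVP; from the separated molecules the saddle point stands at 1.3 kcal/mol: the barriers here count from the complex, where the climb starts. The depth of the complex is no sharp number here: in a double-zeta basis close partners borrow each other's basis functions, and that lowers both the complex and the transition state by a few kcal/mol against the separated molecules. Between B3LYP-D3(BJ)/def2-SVP and B3LYP-D3(BJ)/def2-TZVP this step's barrier moves by +0.7 kcal/mol: from 13.7 kcal/mol to 14.4 kcal/mol. In its class, 386 steps computed alike, the same change comes to +2.5 kcal/mol in the median and to between +1.7 kcal/mol and +3.1 kcal/mol in eight of ten: this step lies under the lower end of that span. In eight of ten or more of these steps the class's median, added to the barrier at B3LYP-D3(BJ)/def2-SVP, gave the barrier at B3LYP-D3(BJ)/def2-TZVP to within 0.8 kcal/mol: on a next step of the class computed alike allow for that much. This step's own sum, 16.2 kcal/mol, misses its barrier at B3LYP-D3(BJ)/def2-TZVP by 1.8 kcal/mol: more than the allowance; without the median added the miss is 0.7 kcal/mol; this step is one of the 386 steps counted.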